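`C[N+:7](=[CH2:5])[N-:4]C(=O)C(F)(F)F.CO[CH:6]=[CH2:8]`

Student: When this dipole meets the alkene, how does the ring get made, and does one new bond come in ahead of the other?

Tutor: Let us start with the bonds. Two have to be made: C5-C8 forms, and N4-C6 forms. Also, C5-N7 drops to a single bond, and C8-C6 drops to a single bond. Here is the step as drawn, with labels on the reacting atoms: `C[N+:7](=[CH2:5])[N-:4]C(=O)C(F)(F)F.CO[CH:6]=[CH2:8]>>CO[C@H:6]1[N:4](C(=O)C(F)(F)F)[N:7](C)[CH2:5][CH2:8]1`

The step drawn here, read from left to right, is a 1,3-dipolar cycloaddition of an azomethine imine to an alkene.

Read the left side atom by atom. N7 carries the positive charge, a methyl group and the double bond to C5, which is a methylene end. N4 is joined to N7, carries the negative charge and bears the trifluoroacetyl group. In the alkene, C6 bears the methoxy group and C8 is the methylene end. Each end of the dipole, C5 and N4, takes one end of the alkene, C8 and C6 in that order. The product is a five-membered ring holding two adjacent nitrogens. Counting round that ring from C6, the atoms run N4, N7, C5, C8 and back to C6. The methyl group stays on N7, and the methoxy group stays on C6.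

What is still open we can put as questions along the way. Two conventions come with the numbers. Unless something else is named, an energy here is an electronic energy at B3LYP-D3(BJ)/def2-SVP in the gas phase and a barrier is counted from the complex of the two partners. The transition state computed for this step is the exo one; the endo one lies lower in energy. The bond orders are of Wiberg's kind, in the IAO basis.

Now follow the reaction from the reactant end, and keep your eye on the atom pairs C5 and C8, N4 and C6. In the calculation, 25% into the stretch of the path in which the bonds change, the electronic energy at B3LYP-D3(BJ)/def2-SVP in the gas phase stands at 9.8 kcal/mol above the complex of the two partners; C5-C8 is 2.09 Å long (bond order 0.40), N4-C6 is 2.70 Å long (0.10).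

Where does the transition state lie? 29% of the stretch of the path in which the bonds change lies before the transition state. The climb to it comes out as a barrier of 10.2 kcal/mol above the complex of the two partners, in electronic energy at B3LYP-D3(BJ)/def2-SVP in the gas phase. Beside it stands a barrier of 14.0 kcal/mol above the complex of the two partners, in electronic energy at ωB97M-V/def2-TZVP//B3LYP-D3(BJ)/def2-SVP in the gas phase.

How far have the two forming bonds come at that saddle point? At the transition state the two forming bonds stand, on average, at 31% of their change in bond order; under 40% counts as early and over 60% as late, so it is early; the per cent of the stretch measures something else, the place on the way. Which of the two has come further there? C5-C8 is further along than N4-C6 at the transition state.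

Do the bonds change together or one after the other? Along the path N4-C6 lags behind C5-C8. C5-C8 is half changed at 29% of the stretch of the path in which the bonds change, and N4-C6 is half changed at 70% of that stretch. Along the path the bonds change in one stage.

Now look at N4-C6 and C5-C8 once more. Then, 76% into the stretch of the path in which the bonds change, the electronic energy at B3LYP-D3(BJ)/def2-SVP in the gas phase stands at 3.3 kcal/mol below the complex of the two partners; C5-C8 is 1.56 Å long (bond order 0.95), N4-C6 is 1.99 Å long (0.53).

At 76% of that stretch the path is not yet at its end: the energy there lies 27.4 kcal/mol above the minimum at the product end of the path. The calculation finds a -30.7 kcal/mol reaction energy between the minima at the two ends of the path, in electronic energy at B3LYP-D3(BJ)/def2-SVP in the gas phase.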